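Bond to make, bond to break, in `O=CN[CH2:6][C:2]#[N:3]>>O=CN[CH2:6][N+:3]#[C-:2]`: C6-N3 and C6-C2. A carbon-nitrogen bond forms and a carbon-carbon bond breaks: this pattern the step shares with the other members of its class, steps that start from one molecule, all from two public data sets, all recomputed alike. Of a structure only the changing bonds, and which of them have an atom in common, decide on membership; 10 non-hydrogen atoms is the largest member's size.

The reactant is a small open-chain molecule, a formamide whose nitrogen carries a cyanomethyl group. Reading along the chain: a formyl carbon with its oxygen and one hydrogen, the amide nitrogen with its own hydrogen, then the methylene carbon C6 with two hydrogens, then the cyano group, with C2 triple-bonded to N3. C6 is the atom the change happens around: it holds the amide nitrogen on one side and C2 on the other. In the reactant C2 is the inner atom of the cyano group, and N3 is the terminal atom. All formal charges there are zero. The two reacting bonds share C6, and C2 and N3 are neighbours, so the methylene carbon trades one end of the cyano group for the other. The product is the isocyanide: the new bond C6-N3 puts N3 on the methylene carbon with a formal plus charge, and C2 is now the terminal atom with a formal minus charge.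

Barriers from the minimum at the reactant end of the path, in electronic energy, in the gas phase, on geometries optimised at B3LYP-D3(BJ)/def2-SVP. Between B3LYP-D3(BJ)/def2-SVP and ωB97M-V/def2-TZVP this step's barrier moves by -4.6 kcal/mol: from 57.8 kcal/mol to 53.2 kcal/mol. That move has a median of -1.9 kcal/mol in its class (297 steps computed alike) and runs from -5.2 kcal/mol to +5.7 kcal/mol in eight of ten: this step lies inside that span. The allowance, 7.6 kcal/mol, is larger than the class's median move, -1.9 kcal/mol: on a next step of this class computed alike expect the barrier at ωB97M-V/def2-TZVP within 7.6 kcal/mol of the barrier at B3LYP-D3(BJ)/def2-SVP with the median added, as in eight of ten or more of these steps; on a single step the median may bring the sum nearer or take it further off. With nothing added this step's barrier at B3LYP-D3(BJ)/def2-SVP lies 4.6 kcal/mol from the one at ωB97M-V/def2-TZVP; the class's median brings it to 55.9 kcal/mol, which is 2.7 kcal/mol off: within the allowance. The 297 steps counted include this step.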